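The question: when the azide `CC(C)N=[N+]=[N-]` and the alkyne `C#CCc1ncco1` join into one five-membered ring, which of the two possible orientations has the lower barrier, and how do the two transition states compare?

Both paths start from the same two molecules, and they differ in which nitrogen end meets which alkyne carbon. With labels, the partners are `CC(C)[N:2]=[N+:5]=[N-:6]` and `c1coc(C[C:7]#[CH:3])n1`. In the azide, N2 carries the isopropyl group, N5 is the central atom with the formal positive charge, and N6 is the terminal atom with the formal negative charge. In the alkyne, C3 carries the hydrogen and C7 carries the methylene group, which links it to a five-membered ring holding one oxygen and one nitrogen. That ring stays untouched on both paths. Each path makes two new bonds and keeps the chain N2, N5, N6 in the new ring.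

The substituted carbon at terminal nitrogen path is drawn as `CC(C)[N:2]=[N+:5]=[N-:6].c1coc(C[C:7]#[CH:3])n1>>CC(C)[n:2]1[n:5][n:6][c:7](Cc2ncco2)[cH:3]1`. Here N2-C3 forms and N6-C7 forms, and the product is `CC(C)[n:2]1[cH:3][c:7](Cc2ncco2)[n:6][n:5]1`, where C3 stands between N2 and C7. The substituted carbon at substituted nitrogen path is drawn as `CC(C)[N:2]=[N+:5]=[N-:6].c1coc(C[C:7]#[CH:3])n1>>CC(C)[n:2]1[n:5][n:6][cH:3][c:7]1Cc1ncco1`. Here N2-C7 forms and N6-C3 forms, and the product is `CC(C)[n:2]1[n:5][n:6][cH:3][c:7]1Cc1ncco1`, where N2 and C7 are directly bonded and the isopropyl group and the methylene group stand on neighbouring ring atoms.

Throughout, the bond orders are of Wiberg's kind, in the IAO basis and the charges are IAO charges, at B3LYP-D3(BJ)/def2-SVP. Several things are open. How far has each new bond come at each transition state? How high is each barrier? How do the charges on the reacting atoms compare between the two paths?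

Follow the path to `CC(C)[n:2]1[cH:3][c:7](Cc2ncco2)[n:6][n:5]1` up to its saddle point, where the reacting atoms form a ring of five atoms. N2-C3 stands at 22% of its change in bond order at the transition state of the substituted carbon at terminal nitrogen path, and N6-C7 stands at 21% of its change in bond order. The path to `CC(C)[n:2]1[n:5][n:6][cH:3][c:7]1Cc1ncco1` also passes through a ring of five reacting atoms at its saddle point. N2-C7 stands at 21% of its change in bond order at the transition state of the substituted carbon at substituted nitrogen path, and N6-C3 stands at 24% of its change in bond order.

Now the barriers. The level is ωB97M-V/def2-TZVP//B3LYP-D3(BJ)/def2-SVP in the gas phase, the energies are given in electronic energy and a barrier is counted from the separated molecules, unless something else is named. Turning to the heights of the two saddle points, going from the substituted carbon at terminal nitrogen path to the substituted carbon at substituted nitrogen path lowers the barrier in electronic energy above the separated molecules at ωB97M-V/def2-TZVP//B3LYP-D3(BJ)/def2-SVP in the gas phase by 2.0 kcal/mol, from 19.1 kcal/mol to 17.1 kcal/mol. The substituted carbon at substituted nitrogen path is favoured over the substituted carbon at terminal nitrogen path, of the paths computed.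

Do the two products differ in energy? In the calculation, the reaction energy in electronic energy between the separate, relaxed molecules of the two sides at ωB97M-V/def2-TZVP//B3LYP-D3(BJ)/def2-SVP in the gas phase on the substituted carbon at terminal nitrogen path, -77.4 kcal/mol, and that on the substituted carbon at substituted nitrogen path, -77.4 kcal/mol, are about the same.

Which new bond has come further on each path? N2-C3 and N6-C7 are about equally far along at the transition state of the substituted carbon at terminal nitrogen path, and N6-C3 and N2-C7 are about equally far along at the transition state of the substituted carbon at substituted nitrogen path. Where does each transition state stand between the two ends of its path? The transition state is early in both paths.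

How do the charges compare, atom by atom? At the terminal atom N6, the charge on N6 at the transition state of the substituted carbon at terminal nitrogen path, -0.18 e, and that at the transition state of the substituted carbon at substituted nitrogen path, -0.17 e, are about the same. For the substituted atom N2, the two paths show a charge of -0.20 e on N2 at the transition state of the substituted carbon at terminal nitrogen path and a charge of -0.22 e on N2 at the transition state of the substituted carbon at substituted nitrogen path. On the alkyne, the calculation has a charge of -0.20 e on C3 at the transition state of the substituted carbon at terminal nitrogen path and a charge of -0.04 e on C7. The two carbon atoms of the other path come to a charge of -0.22 e on C3 at the transition state of the substituted carbon at substituted nitrogen path and a charge of -0.01 e on C7.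

Last comes a second pair of barriers. The barrier in electronic energy above the separated molecules at B3LYP-D3(BJ)/def2-SVP in the gas phase on the substituted carbon at substituted nitrogen path, 10.3 kcal/mol, is lower than that on the substituted carbon at terminal nitrogen path, 13.5 kcal/mol.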